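Bonds that have to be made and changed, reading `O=[N+]([O-])c1ccc([N:7]=[N+:9]=[N-:1])cc1.C1[CH:2]=[CH:8]1>>O=[N+]([O-])c1ccc([N:7]2[N:9]=[N:1][C@H:8]3C[C@@H:2]23)cc1` from left to right: N7-C2 forms and N1-C8 forms. N7-N9 drops to a single bond, and C2-C8 drops to a single bond as well. N1-N9 is drawn double on both sides of the arrow, and the drawing alone gives it no change. Note to self: no bond is lost outright here, nothing leaves, and every atom of both reactants ends up in the one product.

Now the partners. On the left stands an aryl azide, a chain of three nitrogens: N7 is bonded to the benzene ring, N9 in the middle carries the formal plus charge, and N1 at the end carries the formal minus charge. A nitro group stands para to N7 on that ring. The other reactant is cyclopropene, a three-membered ring of C2, C8 and one methylene carbon, with the C2-C8 double bond inside the ring. C2 and C8 each bear one hydrogen and are alike as drawn. Pairing N7 with C2 is a matter of labels only.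

Count the ends: the azide offers N7 and N1, and the double bond offers C2 and C8. Join them up and a five-membered ring closes in the product, running N7, N9, N1, C8, C2. N7 keeps the nitrophenyl group and now has three single bonds, one of them to C2. The formal charges on N9 and N1 are gone. The three-membered ring stays, and C2-C8 is the edge it shares with the new five-membered ring. The arrow is one reaction step, and at its saddle point the reacting atoms form a ring of five atoms. How high is that saddle point?

Each number in a solvent rests on single points at the gas-phase geometries, in electronic energy at B3LYP-D3(BJ)/def2-SVP, and is set against the gas phase; the barrier is counted from the complex of the two partners; up to 0.5 kcal/mol counts as about the same. The calculation finds a barrier of 12.9 kcal/mol in the gas phase. Acetonitrile raises the barrier by 0.3 kcal/mol in the conductor-like model and lowers it by 0.6 kcal/mol in SMD: the first counts as about the same as in the gas phase. Toluene raises the barrier by 0.2 kcal/mol in the conductor-like model and lowers it by 0.9 kcal/mol in SMD: the first counts as about the same as in the gas phase. Acetonitrile and toluene leave the barrier about where the other does, 0.1 kcal/mol apart, both in the conductor-like model. Charges are IAO charges. The labelled atoms are the azide nitrogens N7, N9 and N1 and the ring carbons C2 and C8, and the bonds that change at them are N7-C2, N1-C8, N7-N9, C2-C8 and N1-N9. At the transition state the labelled atoms bear 0.22 e less charge, signs aside, than at the reactant end of the path. Take 100 steps computed alike whose labelled atoms bear over 0.10 e less charge, signs aside, at the transition state: acetonitrile in the conductor-like model lowers the barrier in 31 of them, leaves it about the same in 36 and raises it in 33; this step is among the 36 with about the same barrier; in SMD acetonitrile lowers this step's barrier.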